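The bonds to settle in `C[C:4]1(C)[C:9](=O)[O:7][C@@H:3]1C1OCCO1>>C[C:4](C)=[CH:3]C1OCCO1.O=[C:9]=[O:7]` are these: C4-C9 breaks, C3-O7 breaks, C4-C3 rises to a double bond and O7-C9 rises to a double bond. No new connection between atoms is made here, and you can check that yourself from the drawing. What do you have on the left? `C[C:4]1(C)[C:9](=O)[O:7][C@@H:3]1C1OCCO1` is a lactone with a four-membered ring, and you walk round that ring from C3 to O7, on to C9, on to C4 and back to C3. C9 is the carbonyl carbon, so it carries a second oxygen outside the ring. C4 carries two methyl groups and no hydrogen. C3 carries one hydrogen and the dioxolane ring, and it is the one stereocentre in the drawing.

Now cut the ring across. What leaves? C9 goes with O7 and with its carbonyl oxygen, and these three atoms are `O=C=O`, carbon dioxide. What stays? C4 and C3 remain joined, and they are the two ends of the double bond in `C[C:4](C)=[CH:3]C1OCCO1`, with the two methyl groups on C4 and the hydrogen and the dioxolane ring on C3. And the stereocentre? C3 carries no configuration in the product as drawn. The ring gives up two single bonds, one on each side, and each fragment leaves with a double bond of its own. No bond of the dioxolane ring changes, and neither do the bonds to the methyl groups. All four bond changes belong to the same step, with one saddle point between the lactone and the two products. How high is that saddle point above the lactone?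

Each number in a solvent rests on single points at the gas-phase geometries, in electronic energy at B3LYP-D3(BJ)/def2-SVP, and is set against the gas phase; the barrier is counted from the minimum at the reactant end of the path; up to 0.5 kcal/mol counts as about the same. For the loss of carbon dioxide from this lactone, the calculation finds a barrier of 38.9 kcal/mol in the gas phase. Acetonitrile lowers the barrier by 0.9 kcal/mol in the conductor-like model and lowers it by 0.6 kcal/mol in SMD. Toluene lowers the barrier by 0.4 kcal/mol in the conductor-like model and leaves it unchanged to the tenth of a kcal/mol in SMD: both count as about the same as in the gas phase. Acetonitrile and toluene leave the barrier about where the other does, 0.5 kcal/mol apart, both in the conductor-like model. The charges are IAO charges. The labelled atoms are, as drawn, the ring atoms C3, C4, C9 and O7, and the bonds changing at them are C4-C9 and C3-O7, which break, and C4-C3 and O7-C9, which rise to double bonds. At the transition state the labelled atoms bear 0.26 e more charge, signs aside, than at the reactant end of the path. In every 100 steps computed alike whose labelled atoms bear over 0.10 e more charge, signs aside, at the transition state, acetonitrile in the conductor-like model lowers the barrier in 64, raises it in 16 and leaves it about the same in 20: this step belongs to the 64 with the lower barrier; in SMD acetonitrile lowers this step's barrier.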